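The forecaster thought first of a ring closure when it saw `N/C=C(\O)C(N)=O` next to `NC1=C(O)C(N)O1`. Let us put the labelled reaction on the whiteboard, `N[C:9](=[O:8])/[C:1](O)=[CH:3]/N>>N[C:9]1=[C:1](O)[CH:3](N)[O:8]1`, and read what is drawn. O8 is the carbonyl oxygen on C9, C9 is joined to C1, and C1 is joined to C3, the carbon that bears the amino group. In the product O8 is bonded to C3, so a ring of four atoms closes. C3-O8 forms, C1-C3 drops to a single bond, C9-C1 rises to a double bond, and C9-O8 drops to a single bond.

Now the reasoning from the structures alone. The forecaster reasoned that a closure of this kind would run uphill in energy. It reasoned that the open chain should be held down by its delocalization, while the small ring would be costly and would trade the carbonyl double bond for a weaker single bond. The forecaster judged that the amino and hydroxyl groups would leave that balance much as it stood. The forecaster concluded that the transition state should therefore lie close to the product. It expected the new bond there to be advanced but still longer than an ordinary single bond. For the barrier, the forecaster argued that the climb should be high, since the cost of opening such a ring would stand on top of the energy of the closure itself.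

We turn to the saddle point. The reacting atoms form a ring of four atoms there, and along the path the bonds change in one stage. The calculation gives C3-O8 at 1.88 Å at the transition state, and we set beside it C3-O8 at 1.56 Å at the product end of the path. How far along are the bonds? A word on definitions before we answer: the bond orders are of Wiberg's kind, in the IAO basis and the charges are IAO charges, at B3LYP-D3(BJ)/def2-SVP. For the new bond the calculation gives a bond order of 0.48 for C3-O8 at the transition state, and C3-O8 has made 61% of its change in bond order. Around the rest of the ring we find a bond order of 1.03 for C1-C3, a bond order of 1.45 for C9-C1 and a bond order of 1.20 for C9-O8. The charges on the two atoms that join are next. On carbon the calculation gives -0.01 e on C3 at the reactant end of the path and then 0.15 e on C3 at the transition state. On oxygen it gives -0.52 e on O8 at the reactant end of the path and -0.52 e on O8 at the transition state.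

How high is the climb? For the convention, barriers are counted from the minimum at the reactant end of the path; unless something else is named they are given in electronic energy, in the gas phase, at ωB97M-V/def2-TZVP//B3LYP-D3(BJ)/def2-SVP. The calculation gives a 49.3 kcal/mol barrier in electronic energy above the minimum at the reactant end of the path at ωB97M-V/def2-TZVP//B3LYP-D3(BJ)/def2-SVP in the gas phase. Across the ring closure as a whole it gives a reaction energy of 43.9 kcal/mol in electronic energy between the minima at the two ends of the path at ωB97M-V/def2-TZVP//B3LYP-D3(BJ)/def2-SVP in the gas phase. We also ask how the functionals compare, and on this one geometry the barrier in electronic energy above the minimum at the reactant end of the path in the gas phase comes to 51.3 kcal/mol at B3LYP-D3(BJ)/def2-SVP, 51.3 kcal/mol at M06-2X/def2-TZVP and 49.3 kcal/mol at ωB97M-V/def2-TZVP.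

That leaves the verdicts, which we take item by item. On the distance, the blind forecast of 1.92 Å for C3-O8 at the transition state came out 0.04 Å too long, which counts as a hit. On the place of the saddle point along the path, the blind forecast that the transition state would be late holds: this is a late transition state. On the height, the blind forecast of 46.0 kcal/mol for the barrier in electronic energy above the minimum at the reactant end of the path at ωB97M-V/def2-TZVP//B3LYP-D3(BJ)/def2-SVP in the gas phase came out 3.3 kcal/mol too low.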